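I start with what is drawn. The reactant is `N#C[c:1]1[n:6][cH:5][cH:8][nH:4]1`, a five-membered ring of three carbons and two nitrogens. C1 carries the cyano group and sits between N6 and N4. N4 bears a hydrogen. C5 and C8 are ring neighbours, and each bears one hydrogen. C5 is joined to N6, C8 is joined to N4. With labels the reactant is `N#C[c:1]1[n:6][cH:5][cH:8][nH:4]1`.

Now the product, `N#C[C:1]1=[N:6][CH2:5][C-:8]=[NH+:4]1`. H8 has left C8 and sits on C5. So C8-H8 breaks and C5-H8 forms. C5 now bears two hydrogens. C8 is drawn with a negative formal charge, N4 with a positive one. H8, C5 and C8 are the reacting atoms, and they form a ring of three atoms at the transition state.

What would one expect from this alone? The forecaster reasoned that the hydrogen would bridge C5 and C8 in one tight motion. It expected the old bond to give way while the new one grows, so that neither change would run clearly in front of the other. The forecaster judged that the charge-separated product should lie high above the reactant. The forecaster inferred that the transition state should therefore come late and look like the product. The forecaster held that the bridged geometry and the loss of the ring's cyclic conjugation would both cost energy, and it expected a high barrier. The forecaster pictured a single bridged transition state, and it expected no second stage.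

Now I walk the path. I need conventions before any number: energies are given in electronic energy at B3LYP-D3(BJ)/def2-SVP in the gas phase, unless something else is named, and a barrier is counted from the minimum at the reactant end of the path. Also, bond orders are Wiberg bond orders in the IAO basis.

I look at H8 while it still sits closer to C8. Where do the two bonds to H8 stand, and what has it cost? The calculation gives a point there: 27% into the stretch of the path in which the bonds change, the electronic energy at B3LYP-D3(BJ)/def2-SVP in the gas phase stands at 60.5 kcal/mol above the minimum at the reactant end of the path; C5-H8 is 1.52 Å long (bond order 0.19), C8-H8 is 1.20 Å long (0.72).

Next I want the top. Where does it lie? According to the calculation, the transition state lies at 51% of the stretch of the path in which the bonds change. On the position: the blind forecast that the transition state would be late does not hold: judged by how far the bond changes have come, the transition state is central.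

How high is the top? The calculation gives a 69.6 kcal/mol barrier in electronic energy above the minimum at the reactant end of the path at B3LYP-D3(BJ)/def2-SVP in the gas phase. Beside it, on the same geometry, the calculation gives a 65.5 kcal/mol barrier in electronic energy above the minimum at the reactant end of the path at ωB97M-V/def2-TZVP//B3LYP-D3(BJ)/def2-SVP in the gas phase. On the height: the blind forecast of 72.0 kcal/mol for the barrier in electronic energy above the minimum at the reactant end of the path at B3LYP-D3(BJ)/def2-SVP in the gas phase came out 2.4 kcal/mol too high.

I move on past the top. H8 should now be looked at from the side of C5. What are the two lengths and bond orders there? The calculation gives this point beyond the top: 74% into the stretch of the path in which the bonds change, the electronic energy at B3LYP-D3(BJ)/def2-SVP in the gas phase stands at 65.3 kcal/mol above the minimum at the reactant end of the path; C5-H8 is 1.16 Å long (bond order 0.74), C8-H8 is 1.64 Å long (0.16).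

Two questions remain. What is the shape of the path? Here the blind forecast that the path would run in one stage holds: along the path the bonds change in one stage. What is the sequence of the two bonds to H8? The calculation places them like this: C8-H8 is half changed at 44% of the stretch of the path in which the bonds change, and C5-H8 is half changed at 48% of that stretch. On the sequence: the blind forecast that the two bonds would change together along the path is left without a verdict here.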